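Look at the reaction as drawn, `[H]/N=C1/C/[C:5](=N/[H])[O:8][CH:9]1C>>[H]/N=C(/C/[CH:5]=N/[H])[C:9](C)=[O:8]`, and start with what sits on the reacting atoms: C5 carries a doubly bonded nitrogen with its hydrogen, a methylene group and O8, while C9 carries O8, a methyl group, H9 and a ring carbon that bears a second imine group. This step is classed by the bonds that change in it: a carbon-hydrogen bond forms, a carbon-hydrogen bond breaks, a carbon-oxygen bond breaks and a carbon-oxygen single bond becomes a double bond; the other members are steps that start from one molecule, taken from two public data sets and computed anew, that share this pattern. The class takes in which changing bonds share an atom and leaves out all else in a structure; in size the members go up to 9 non-hydrogen atoms. What is the reactant, then? It is a five-membered ring of C5, O8, C9, the imine carbon next to C9 and the methylene carbon, with O8 as its one ring oxygen. You can read C5 as a carbon with two heteroatoms on it: O8 in the ring and the imine nitrogen outside it. Both ring bonds of O8 are reacting bonds, one to C5 and one to C9. Which bonds change? Two bonds break: C5-O8 breaks and C9-H9 breaks. One bond is new: C5-H9 forms. C9-O8 rises to a double bond. At the saddle point the reacting atoms C5, O8, C9 and H9 form a ring of four atoms. And the product? It is an open chain: C5 now bears the former H9 beside its imine nitrogen, and C9 is a ketone carbon, doubly bonded to O8. One level throughout, B3LYP-D3(BJ)/def2-SVP, gas phase, geometries and harmonic frequencies included; in this class one molecule passes through the saddle point; each barrier is taken from the minimum at the reactant end of the path. The energy that vibrations keep at absolute zero, the zero-point energy, differs between starting point and saddle point: that difference is added to the electronic barrier. This step's barrier goes from 86.0 kcal/mol in electronic energy to 80.1 kcal/mol with zero-point energy: by -5.9 kcal/mol. Four in five of 63 counted steps of the class show a correction from -5.5 kcal/mol to -3.4 kcal/mol, median -4.3 kcal/mol; this step's correction lies under that range. With 4.3 kcal/mol taken off, the electronic barrier met the barrier with zero-point energy within 1.2 kcal/mol in at least four of five counted steps; the same serves for a further step of the class. Here: 86.0 kcal/mol less 4.3 kcal/mol leaves 81.7 kcal/mol, against 80.1 kcal/mol computed: 1.6 kcal/mol apart, outside the margin.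

How often such an estimate holds was counted on some computed cases of the class; for further cases it may hold less often.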